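`C[N+:4]([B-:3](F)(F)[CH2:8][C:5](c1ccco1)=[CH2:6])=[CH2:1]`

What happens to this reaction when the 2-furyl group on C5 is replaced by a 3,5-difluorophenyl group?

Begin with the ring of six atoms in which the bonds change: C1, N4, B3, C8, C5 and C6. Here is the reaction as drawn for the 2-furyl member: `C[N+:4]([B-:3](F)(F)[CH2:8][C:5](c1ccco1)=[CH2:6])=[CH2:1]>>C[N:4]([B:3](F)F)[CH2:1][CH2:6][C:5](c1ccco1)=[CH2:8]`. Walk along the chain in the reactant. C1 is a methylene end doubly bonded to N4, which carries the positive formal charge. N4 is bonded to B3, which holds two fluorines and the negative formal charge. B3 is bonded to C8, C8 to C5, and C5 is doubly bonded to C6, the other methylene end. The 3,5-difluorophenyl member has the same chain: `C[N+:4]([B-:3](F)(F)[CH2:8][C:5](c1cc(F)cc(F)c1)=[CH2:6])=[CH2:1]>>C[N:4]([B:3](F)F)[CH2:1][CH2:6][C:5](c1cc(F)cc(F)c1)=[CH2:8]`.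

Now compare the two sides of the drawing. C6-C1 forms and C8-B3 breaks. In the same step, C5-C8 rises to a double bond, while C6-C5 and N4-C1 each drop to a single bond.

The varied group sits on C5. That atom is an end of neither the bond that forms nor the bond that breaks. It stands next to C6, where the new bond forms, and next to C8, where the bond to boron breaks. Two questions are open. What does the swap do to the barrier? And what happens at the transition state to the two bonds next to the group?

For the energies, the level is ωB97M-V/def2-TZVP//B3LYP-D3(BJ)/def2-SVP in the gas phase, the energies are given in electronic energy and a barrier is counted from the reactant at its lowest located minimum, unless something else is named. Taking the barrier now, going from the 2-furyl member to the 3,5-difluorophenyl member raises the barrier in electronic energy above the reactant at its lowest located minimum at ωB97M-V/def2-TZVP//B3LYP-D3(BJ)/def2-SVP in the gas phase by 2.5 kcal/mol, from 7.0 kcal/mol to 9.5 kcal/mol.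

Next come the two transition states, bond by bond; bond orders are Wiberg bond orders in the IAO basis, at B3LYP-D3(BJ)/def2-SVP. Begin with the new bond, C6-C1: the two members are about the same in the C6-C1 distance and the share of its change in bond order that C6-C1 has made, all at the transition state. Then comes C8-B3, the bond that breaks: C8-B3 stands at 19% of its change in bond order at the transition state of the 2-furyl member, and C8-B3 stands at 24% of its change in bond order at the transition state of the 3,5-difluorophenyl member.

How long are the two bonds at the saddle point? The optimised structures show 2.14 Å for C6-C1 and 1.74 Å for C8-B3 at the transition state of the 2-furyl member, beside 2.13 Å for C6-C1 and 1.77 Å for C8-B3 at the transition state of the 3,5-difluorophenyl member.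

How do the two bonds stand against each other inside each member? At the transition state of the 2-furyl member, C6-C1 is further along than C8-B3, and at the transition state of the 3,5-difluorophenyl member, C6-C1 is further along than C8-B3. Where on the path does the saddle point fall? In the calculation, the transition state is early in both members.

And where does the step end? The reaction energy in electronic energy between the reactant and the product, each at its lowest located minimum at ωB97M-V/def2-TZVP//B3LYP-D3(BJ)/def2-SVP in the gas phase for the 2-furyl member, -24.0 kcal/mol, and that for the 3,5-difluorophenyl member, -24.2 kcal/mol, are about the same.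

A second pair of barriers closes the comparison: the barrier in electronic energy above the reactant at its lowest located minimum at B3LYP-D3(BJ)/def2-SVP in the gas phase for the 2-furyl member, 3.3 kcal/mol, is lower than that for the 3,5-difluorophenyl member, 5.2 kcal/mol.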